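`CCOC(=O)[C:2]#[N+:8][S-:9].CC(C)(C)[C:7]#[CH:3]`

An ethyl ester group sits on C2, the carbon of the nitrile sulfide `CCOC(=O)[C:2]#[N+:8][S-:9]`, and a tert-butyl group sits on C7 of the terminal alkyne `CC(C)(C)[C:7]#[CH:3]`, whose other alkyne carbon, C3, bears one hydrogen. The product is the isothiazole `CCOC(=O)[c:2]1[n:8][s:9][cH:3][c:7]1C(C)(C)C`. The step drawn here, read from left to right, is a 1,3-dipolar cycloaddition of a nitrile sulfide to an alkyne. In the nitrile sulfide, C2 is triple-bonded to N8, with a formal positive charge on N8 and a formal negative charge on the terminal atom S9. Two new bonds appear on the product side: C2-C7 forms between the ester-bearing carbon and the carbon bearing the tert-butyl group, and S9-C3 forms between the sulfur and the hydrogen-bearing alkyne carbon. Five atoms make up the new ring: one sulfur, one nitrogen and three carbons. C2-N8 and C7-C3, each a triple bond on the reactant side, are double bonds in a Kekulé drawing of the product. None of the drawn bonds breaks outright. The formal charges on N8 and S9 are gone in the product, where both atoms are neutral. The ester group and the tert-butyl group stand on neighbouring ring carbons, and the one ring hydrogen stands on C3, bonded to the carbon that bears the tert-butyl group. Electronic energies in the gas phase are used throughout; one set of geometries, optimised at B3LYP-D3(BJ)/def2-SVP, serves both levels; reaction energies are differences between the separate, relaxed molecules of the two sides. This step's reaction energy is -82.4 kcal/mol at B3LYP-D3(BJ)/def2-SVP and -89.5 kcal/mol at ωB97M-V/def2-TZVP; that is a shift of -7.1 kcal/mol. For this class (396 counted steps), the same change of level shifts the reaction energy by -6.5 kcal/mol in the median, by -8.3 kcal/mol to -4.7 kcal/mol in eight of ten; among those counted, this step lies inside that span. For a further step in this class, the class's rule gives its reaction energy at ωB97M-V/def2-TZVP as the one at B3LYP-D3(BJ)/def2-SVP less 6.5 kcal/mol, allowing 1.8 kcal/mol, that span's farthest reach from its median; that margin is on the change of level alone. Applied to this step, the rule turns -82.4 kcal/mol into -88.9 kcal/mol (less 6.5 kcal/mol), where ωB97M-V/def2-TZVP gives -89.5 kcal/mol, a gap of 0.6 kcal/mol, inside the margin.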